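The forecaster's first thought on seeing `O=C(NO)c1ccc(-c2cn([C@H]3C[C@H](CO)[N:5](CCCc4ccccc4)C3)nn2)cc1.[CH3:6][Cl:7]>>O=C(NO)c1ccc(-c2cn([C@H]3C[C@H](CO)[N@@+:5](CCCc4ccccc4)([CH3:6])C3)nn2)cc1.[Cl-:7]` was that two neutral partners would have to become a pair of ions. The step drawn here, read from left to right, is a displacement of halide from an alkyl halide by a tertiary amine.

What can be read off the drawing? N5 sits in a five-membered ring and carries the phenylpropyl chain, and the ring carbon next to it bears the hydroxymethyl group. C6 is the methyl carbon of the chloromethane, bonded to Cl7. On the right, N5 carries four carbon substituents and a formal positive charge, and Cl7 is chloride. N5-C6 forms and C6-Cl7 breaks.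

What could pay for the separated charge? The forecaster reasoned that only the attraction within the ion pair and contacts inside the molecule could pay for it. N5 should donate readily, and the groups beside it should cost a little. The hydroxymethyl group should matter most, since its hydroxyl hydrogen might reach toward the departing chloride. The forecaster concluded that this help would pull the barrier down somewhat. The forecaster expected C6-Cl7 to be strongly stretched at the saddle point. N5-C6 should stay somewhat long because of the groups around N5.

Three things now have to be known: the barrier and the two lengths. But what kind of number will each be?

Trained on ωB97M-V/def2-TZVPD data, the neural network potential OrbMol v2 supplied geometries and energies; only one starting conformer was followed. What follows is free energy (low modes after Grimme, 1 atm) from OrbMol v2 in the gas phase, with each barrier counted from the complex of the two partners, wherever nothing else is named.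

How high is the climb? The step faces a barrier of 34.8 kcal/mol. The blind forecast of 26.0 kcal/mol for the barrier turned out 8.8 kcal/mol too low.

Next comes the shape of the saddle point. How are the three reacting atoms lined up? The calculation finds an angle N5-C6-Cl7 of 174° at the transition state.

What of the bonding there? The charges are GFN2-xTB charges and the bond orders are of Wiberg's kind from GFN2-xTB, on the potential's geometries. The transition state carries a bond order of 0.42 for N5-C6 at the transition state, beside a bond order of 0.50 for C6-Cl7.

Bond orders are one measure, and distances are another. What about the bond to chlorine? The optimised structures have a C6-Cl7 distance of 1.79 Å at the reactant end of the path, and a C6-Cl7 distance of 2.33 Å at the transition state. The forecast of 2.40 Å for C6-Cl7 turned out 0.07 Å too long, which counts as a hit.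

That leaves the bond to nitrogen, which needs the product for comparison. Here the computed geometries show an N5-C6 distance of 1.50 Å at the product end of the path, and an N5-C6 distance of 1.95 Å at the transition state. The forecast of 1.97 Å for N5-C6 turned out 0.02 Å too long, which counts as a hit.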